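Here is the problem as we have it on the whiteboard. The step is `C[N:4](C)[CH2:2][N:6](C)[OH:5]>>C[N:4](C)[N:6](C)[CH2:2][OH:5]`, and all four changing bonds lie in one ring of four atoms at the saddle point. We want the barrier, and we want the lengths of the four changing bonds at the transition state. On the convention: the level is B3LYP-D3/TZVP in the gas phase and the energies are given in electronic energy, unless something else is named; a barrier is counted from the reactant as the data set optimised it on its own. The RGD1 data set gives the energies, at B3LYP-D3/TZVP; ours, on the set's geometries, are the bond orders and charges, at B3LYP-D3(BJ)/def2-SVP; the set assigned the saddle point to this reaction with a trained classifier, and it reports no path followed from it at a DFT level. The data set lists this step in the opposite direction: the side told here as the reactant is the one that it lists as the product, and the barrier told here is counted from the data set's own energies of the saddle point and of that side.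

Let us read the structures. In the reactant `C[N:4](C)[CH2:2][N:6](C)[OH:5]` the four reacting atoms form a chain: N4, which carries two methyl groups, is bonded to the methylene carbon C2, C2 is bonded to N6, and N6 carries one methyl group and the hydroxyl oxygen O5. In the product `C[N:4](C)[N:6](C)[CH2:2][OH:5]` the chain is rearranged: N4 is bonded to N6, N6 to C2, and C2 to O5. The bond between C2 and N6 is there on both sides. So C2-N4 breaks and N6-O5 breaks, while C2-O5 forms and N6-N4 forms. The dimethylamino group and the hydroxyl group have exchanged their places on the two neighbouring atoms, and nothing leaves the molecule.

What would we say about the height without a computer? The forecaster reasoned that two bonds would have to be weakened before the new ones give anything back. It reasoned that a ring of four centres should allow only poor overlap. It thought that lone pairs on N6 and O5 could steady positive character at C2, and that the weakness of the nitrogen-oxygen bond should help. It also reasoned that the new nitrogen-nitrogen bond would be weak as well, so it expected no strong pull from the product side. A costly step was therefore expected.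

For this case the calculation gives a barrier in electronic energy at B3LYP-D3/TZVP in the gas phase (above the reactant as the data set optimised it on its own) that comes to 69.5 kcal/mol. On the barrier: the blind forecast of 47.0 kcal/mol for the barrier in electronic energy at B3LYP-D3/TZVP in the gas phase (above the reactant as the data set optimised it on its own) came out 22.5 kcal/mol too low. For the balance between the two sides the calculation gives a reaction energy in electronic energy at B3LYP-D3/TZVP in the gas phase (between the molecules of the two sides, each as the data set optimised it on its own) that comes to -10.1 kcal/mol. The way back then has a 79.6 kcal/mol reverse barrier in electronic energy at B3LYP-D3/TZVP in the gas phase (above the product as the data set optimised it on its own).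

Now the geometry. The forecaster pictured the migration of the amino group as nearly synchronous. It expected C2-N4 to be stretched well beyond a normal single bond, and it expected N6-N4 to be still long, so that the two lengths should be comparable.

At the saddle point the calculation gives 1.61 Å for C2-N4 and 2.31 Å for N6-O5 and 2.15 Å for C2-O5 and 1.72 Å for N6-N4 at the transition state. On the breaking bond of the amino group: the forecast of 2.05 Å for C2-N4 came out 0.44 Å too long. On its forming bond: the forecast of 1.95 Å for N6-N4 came out 0.23 Å too long.

How far has each bond come? A word on terms: by bond order is meant the Wiberg bond order in the IAO basis, by charge the IAO charge, at B3LYP-D3(BJ)/def2-SVP on the data set's geometries. For the two bonds of N4 we find that C2-N4 has made 32% of its change in bond order at the transition state, and N6-N4 has made 64% of its change in bond order. By this measure the migration of the amino group is less synchronous than the forecaster pictured, with the forming bond ahead of the breaking one. For the two bonds of O5 we find that N6-O5 has made 84% of its change in bond order, and C2-O5 has made 20% of its change in bond order. The bond orders of the breaking pair can be set side by side: the bond order of N6-O5 at the transition state, 0.20, is smaller than that of C2-N4, 0.69. The same for the forming pair: the bond order of N6-N4 at the transition state, 0.64, is larger than that of C2-O5, 0.21. Where does the charge sit in this picture? The calculation puts -0.88 e on O5 at the transition state, next to 0.04 e on C2. Over the whole ring, the four forming and breaking bonds have made 50% of their change in bond order on average, and this is a central transition state.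

The answer: a barrier of 69.5 kcal/mol in electronic energy at B3LYP-D3/TZVP in the gas phase (above the reactant as the data set optimised it on its own); C2-N4 at 1.61 Å and N6-O5 at 2.31 Å and C2-O5 at 2.15 Å and N6-N4 at 1.72 Å at the transition state.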